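`C=[C:6]([O:9]C)[CH:8]=[O:5]`

Student: What does it do to the barrier of this rearrangement if the methyl group on O9 is replaced by an amino group?

Tutor: Look at the drawn structures before anything else. The methyl member is `C=[C:6]([O:9]C)[CH:8]=[O:5]>>C=[C:6]1[O:5][C@@H:8]1[O:9]C`, and the amino member is `C=[C:6]([O:9]N)[CH:8]=[O:5]>>C=[C:6]1[O:5][CH:8]1[O:9]N`. In each reactant C6 carries a methylene group, the oxygen O9 and the aldehyde carbon C8, and C8 is doubly bonded to O5. Between reactant and product C8-O9 forms, C6-O5 forms and C6-O9 breaks, and the product holds a three-membered ring of C6, O5 and C8. The reacting atoms make a ring of four atoms at the saddle point. The varied group sits on O9, an atom that belongs to one forming bond and to the breaking bond.

What would one expect from the structures alone? The forecaster reasoned that the methoxy oxygen should donate more strongly into the neighbouring double bond and, mistakenly, into the carbonyl group, which is cross-conjugated and cannot accept that oxygen's lone pair by resonance. It reasoned that this would stabilise the reactant of the methyl member and would strengthen the bond that must break. The forecaster argued that the nitrogen neighbour would make O9 a better leaving group, and that the nitrogen lone pair should keep it from being a worse nucleophile toward C8. Both arguments should favour the amino member.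

Now an energy is needed, with its convention: what follows is electronic energy at B3LYP-D3/TZVP in the gas phase wherever nothing else is named, with each barrier counted from the reactant as the data set optimised it on its own. The energies are the RGD1 data set's own, at B3LYP-D3/TZVP; the set assigned each saddle point to its reaction with a trained classifier and reports no path followed from any of them at a DFT level; bond orders and charges are ours, at B3LYP-D3(BJ)/def2-SVP on the data set's geometries. For the two barriers the calculation gives this result: the barrier in electronic energy at B3LYP-D3/TZVP in the gas phase (above the reactant as the data set optimised it on its own) of the amino member lies 2.9 kcal/mol below that of the methyl member. On which member it is: the blind forecast that the amino member would have the lower barrier holds: the barrier in electronic energy at B3LYP-D3/TZVP in the gas phase (above the reactant as the data set optimised it on its own) for the amino member, 82.3 kcal/mol, is lower than that for the methyl member, 85.2 kcal/mol. On the size of the gap: the blind forecast of 2.5 kcal/mol for the gap by which the amino member would lie below the other, both barriers taken in electronic energy at B3LYP-D3/TZVP in the gas phase (above the reactant as the data set optimised it on its own), came out 0.4 kcal/mol too small, which counts as a hit.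

Next come the two saddle points, bond by bond. A word on definitions: charges are IAO charges and bond orders are Wiberg bond orders in the IAO basis, at B3LYP-D3(BJ)/def2-SVP on the data set's geometries. The group stands on O9. The bond to ask about is C6-O9, which breaks. The calculation finds that C6-O9 at the transition state of the amino member, 2.16 Å, is longer than that bond at the transition state of the methyl member, 2.12 Å. O9 itself comes next, where the charge on O9 at the transition state of the amino member, -0.32 e, is more positive than that at the transition state of the methyl member, -0.40 e. For the ring-closing bond, C6-O5 at the transition state of the amino member, 2.23 Å, is longer than that bond at the transition state of the methyl member, 2.19 Å. For the remaining quantities, the two members are about the same in the C8-O9 distance, the charge on C8, the charge on O5 and the charge on C6, all at the transition state.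

Within the methyl member, C8-O9 is further along than C6-O5 at the transition state of the methyl member, and at the transition state of the methyl member, C6-O5 is less advanced than C6-O9. Within the amino member, at the transition state of the amino member, C6-O5 is less advanced than C8-O9, and C6-O9 and C8-O9 are about equally far along at the transition state of the amino member. On the position of the saddle point, the transition state is central in both members. As for the product side, the reaction energy in electronic energy at B3LYP-D3/TZVP in the gas phase (between the molecules of the two sides, each as the data set optimised it on its own) for the methyl member, 29.5 kcal/mol, and that for the amino member, 30.3 kcal/mol, are about the same.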